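In `COC(=O)C[N+:6](=[CH2:1])[O-:5].C[C:2]#[C:3]Br>>COC(=O)C[N:6]1[CH2:1][C:3](Br)=[C:2](C)[O:5]1`, C1-C3 and O5-C2 are the two bonds to be made. As drawn, from left to right, this step is a 1,3-dipolar cycloaddition of a nitrone to an alkyne. What are you looking at on the left? The nitrone `[CH2:1]=[N+:6]([O-:5])CC(=O)OC` has its methylene end, C1, double-bonded to N6, which carries the formal positive charge. O5 is single-bonded to N6 and carries the formal negative charge. The third substituent on N6 is a methylene group bearing a methyl ester. And the partner? In `C[C:2]#[C:3]Br`, C2 and C3 share the triple bond, C2 bears a methyl group and C3 bears a bromine atom. Which end goes where? As drawn, the methylene end C1 joins C3, the carbon with the bromine, and O5 joins C2, the carbon with the methyl group. C1-N6 drops to a single bond, and C3-C2 goes from a triple bond to a double bond. What about N6-O5? It is drawn as a single bond on both sides. No bond in the drawing breaks outright, so every atom of both molecules ends up in one product. What is new in `COC(=O)C[N:6]1[CH2:1][C:3](Br)=[C:2](C)[O:5]1`? A five-membered ring made of N6, C1, C3, C2 and O5, with its double bond between C3 and C2. N6 is now formally neutral and still carries the ester arm, C1 is a ring methylene, C3 bears the bromine, and C2 bears the methyl group and O5.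

Electronic energies in the gas phase, barriers from the separated molecules; both levels on geometries from B3LYP-D3(BJ)/def2-SVP. This step's barrier reads 10.7 kcal/mol at M06-2X/def2-TZVP and 9.5 kcal/mol at ωB97M-V/def2-TZVP, a move by -1.2 kcal/mol. Of its class 194 steps are computed alike: for them that move has a median of -1.2 kcal/mol, and eight of ten lie between -1.9 kcal/mol and -0.8 kcal/mol: this step lies inside that span. What to allow for on a next step of this class computed alike: 0.7 kcal/mol around the barrier at M06-2X/def2-TZVP with the class's median added, as in eight of ten or more of these steps. For this step the sum is 9.5 kcal/mol and the barrier at ωB97M-V/def2-TZVP 9.5 kcal/mol: 0.0 kcal/mol apart, within the allowance.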